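A: In the ring on the left of `CC[C:9]1=[CH:6][CH2:1][S:3][CH:5]=[CH:4]1>>CC/[C:9]([CH:6]=[CH2:1])=[CH:4]/[CH:5]=[S:3]`, an ethyl group sits on C9, and C1 is the saturated carbon, joined to S3 on one side and to C6 on the other. S3 also carries C5, which is double-bonded to C4.

B: And what differs on the right of the arrow?

A: The ring is gone. S3-C1 breaks, C1-C6, C9-C4 and S3-C5 each rise to a double bond, and C6-C9 and C4-C5 each drop to a single bond. The step drawn here, read from left to right, is a six-electron ring opening of a 2H-thiopyran, in which the bond from sulfur to the saturated ring carbon breaks, to an open-chain thiocarbonyl compound with a cis middle double bond.

B: What would one expect from these structures alone, with no number in hand?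

A: The forecaster reasoned that S3-C1 would lengthen while the new pi bonds develop in one smooth motion. It concluded that there should be a single transition state and no intermediate. The forecaster thought the long, weak carbon-sulfur bond and the allylic position of C1 should keep the barrier down. It expected the carbon-sulfur double bond to be a poor pi bond, so the open chain should lie above the ring.

B: And what would that mean for the barrier and the transition state?

A: It guessed a value for the barrier by weighing the weak bond against the uphill opening. The forecaster concluded that the transition state should resemble the uphill product, with S3-C1 largely broken and the new pi bonds largely formed. It judged that this would place the transition state late.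

B: Then let us walk the path. Which energies are we counting?

A: What follows is electronic energy at B3LYP-D3(BJ)/def2-SVP in the gas phase, with each barrier counted from the minimum at the reactant end of the path, wherever nothing else is named. By bond order is meant the Wiberg bond order in the IAO basis, by charge the IAO charge. Watch S3-C1: at 4% of the stretch of the path in which the bonds change, the electronic energy at B3LYP-D3(BJ)/def2-SVP in the gas phase is 6.7 kcal/mol above the minimum at the reactant end of the path, with S3-C1 at 1.99 Å (bond order 0.93).

B: How far along the stretch does S3-C1 reach the midpoint of its change?

A: S3-C1 has made half of its change by 47% of the stretch of the path in which the bonds change.

B: Where does the transition state lie?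

A: 65% of that stretch lies before the transition state. The blind forecast that the transition state would be late holds: judged by how far the bond change has come at the transition state, 74% (under 40% early, over 60% late), the transition state is late; the per cent of the stretch says where it lies on the way, which is another measure.

B: How high is the barrier?

A: The calculation gives a barrier that comes to 31.1 kcal/mol in electronic energy above the minimum at the reactant end of the path at ωB97M-V/def2-TZVP//B3LYP-D3(BJ)/def2-SVP in the gas phase. The path itself carries a barrier that comes to 23.5 kcal/mol in electronic energy above the minimum at the reactant end of the path at B3LYP-D3(BJ)/def2-SVP in the gas phase. The blind forecast of 30.0 kcal/mol for the barrier in electronic energy above the minimum at the reactant end of the path at B3LYP-D3(BJ)/def2-SVP in the gas phase turned out 6.5 kcal/mol too high.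

B: And the profile?

A: The blind forecast that the path would run in one stage holds: the path has a single stage.

B: What does S3-C1 look like beyond the saddle point?

A: At 76% of the stretch of the path in which the bonds change, the electronic energy at B3LYP-D3(BJ)/def2-SVP in the gas phase is 23.2 kcal/mol above the minimum at the reactant end of the path, with S3-C1 at 2.70 Å (bond order 0.22). The path goes on beyond the point at 76% of that stretch: the energy there is still 2.8 kcal/mol above the minimum at the product end of the path. The step carries a reaction energy that comes to 20.4 kcal/mol in electronic energy between the minima at the two ends of the path at B3LYP-D3(BJ)/def2-SVP in the gas phase.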